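We stand at the board with what the forecaster could see: the two structures, the bonds that change, the level and the medium. It could see no number of the calculation.

We draw the step like this: `[H]/[N:7]=[C:1](/C)N.[H]/N=[C:9](/N)[N:5](C)C>>[H]/N=[C:9](/N)[C@@:1](C)(N)[NH:7][N:5](C)C`. Partner A is `[H]/N=[C:9](/N)[N:5](C)C`, which bears N5 and C9, and partner B is `[H]/[N:7]=[C:1](/C)N`, which bears C1 and N7. In partner A, C9 carries an amino group, the imine nitrogen and N5, and N5 bears two methyl groups. In partner B, C1 carries a methyl group and an amino group and is double-bonded to N7. Reading across the arrow, we find C1 tetrahedral, with its methyl group, its amino group, N7 and C9 around it. C9-C1 forms, N5-N7 forms and N5-C9 breaks, while C1-N7 drops to a single bond. At the transition state the reacting atoms C1, N7, N5 and C9 form a ring of four atoms.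

The forecaster reasoned that N5 would be a poor leaving group from C9 because its lone pair would be delocalized toward that carbon. It reasoned that partner B would give up its own conjugation as C1 became tetrahedral. The forecaster thought the new N5-N7 bond would be weak. It assumed that neither partner would be activated by a strong electron-withdrawing group. The forecaster concluded that these costs would lift the barrier, and it guessed a definite figure for its height. It expected the product to lie uphill in energy and the breaking N5-C9 bond to need a long stretch until N5-N7 could compensate. The forecaster concluded that the transition state would be late, and it guessed lengths for C9-C1 and N5-N7 with both bonds already short.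

Now we turn to the calculation. The saddle point has a single imaginary frequency of 786i cm-1, and along the path the bonds change in one stage. How high does it stand? What follows is electronic energy at M06-2X/def2-TZVP on geometries from B3LYP-D3(BJ)/def2-SVP in the gas phase wherever nothing else is named, with each barrier counted from the separated molecules. Keeping the structures of the saddle point and of the minima on both sides as B3LYP-D3(BJ)/def2-SVP gave them, the barrier in electronic energy above the separated molecules in the gas phase is 84.5 kcal/mol at B3LYP-D3(BJ)/def2-SVP, 90.7 kcal/mol at ωB97M-V/def2-TZVP and 91.7 kcal/mol at M06-2X/def2-TZVP. The blind forecast of 58.0 kcal/mol for the barrier in electronic energy above the separated molecules at M06-2X/def2-TZVP//B3LYP-D3(BJ)/def2-SVP in the gas phase lies 33.7 kcal/mol under the calculated value.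

What do the two partners pay for this shape? The electronic distortion energy of partner B at B3LYP-D3(BJ)/def2-SVP in the gas phase, 34.7 kcal/mol, is larger than that of partner A, 31.6 kcal/mol. Next comes an electronic interaction energy of 18.3 kcal/mol between the two distorted partners at the transition state at B3LYP-D3(BJ)/def2-SVP in the gas phase. On the frontier orbitals, the gap from the HOMO of partner A to the LUMO of partner B at B3LYP-D3(BJ)/def2-SVP, 6.9 eV, is smaller than the gap from the HOMO of partner B to the LUMO of partner A at B3LYP-D3(BJ)/def2-SVP, 7.6 eV.

Let us go around the ring on the board and take its bonds one at a time. For the carbon-carbon contact, the optimised structures have C9-C1 measuring 1.55 Å at the product end of the path and C9-C1 measuring 2.00 Å at the transition state. The forecast of 2.05 Å for C9-C1 is 0.05 Å longer than the calculated value and counts as a hit. For the nitrogen-nitrogen contact, the same structures have N5-N7 measuring 1.40 Å at the product end of the path and N5-N7 measuring 1.81 Å at the transition state. The forecast of 1.95 Å for N5-N7 is 0.14 Å longer than the calculated value and counts as a hit. The breaking bond runs from N5-C9 measuring 1.38 Å at the reactant end of the path to N5-C9 measuring 1.61 Å at the transition state.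

Lengths are one way to look at the ring, and electrons are another. By bond order is meant the Wiberg bond order in the IAO basis, by charge the IAO charge, at B3LYP-D3(BJ)/def2-SVP. We write down -0.56 e on N7 at the reactant end of the path and -0.32 e on N7 at the transition state. Beside that we write -0.19 e on N5 at the reactant end of the path and -0.04 e on N5 at the transition state. The saddle point has a C9-C1 bond order of 0.43, an N5-N7 bond order of 0.60 and an N5-C9 bond order of 0.76. The fourth bond of the ring stands at a C1-N7 bond order of 1.20.

How far has each bond come? C9-C1 has made 47% of its change in bond order. N5-N7 has made 59% of its change in bond order. N5-C9 has made 34% of its change in bond order. At the transition state, N5-C9 is less advanced than N5-N7. We also note a synchronicity of 0.87 at the transition state. The three forming and breaking bonds have made 47% of their change in bond order on average at the transition state. The blind forecast that the transition state would be late does not hold: this is a central transition state.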